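The two reactions compared here share an alkyne and differ in the azide. In `N#CC[N:3]=[N+:9]=[N-:6].Fc1ccccc1[C:5]#[CH:8]>>N#CC[n:3]1[n:9][n:6][c:5](-c2ccccc2F)[cH:8]1` the azide nitrogen N3 carries a cyanomethyl group, a methylene carbon that bears a cyano group. In `C[Si](C)(C)[N:3]=[N+:9]=[N-:6].Fc1ccccc1[C:5]#[CH:8]>>C[Si](C)(C)[n:3]1[n:9][n:6][c:5](-c2ccccc2F)[cH:8]1` the same nitrogen carries a trimethylsilyl group, a silicon atom that bears three methyl groups. The alkyne in both is `[CH:8]#[C:5]c1ccccc1F`, with a terminal carbon C8 that holds a hydrogen and an inner carbon C5 that holds the fluorinated phenyl ring. Two bonds form, N3-C8 and N6-C5, and the central azide nitrogen N9 stays between N3 and N6. The product of each reaction contains a five-membered ring of three nitrogen and two carbon atoms. The varied group sits directly on N3, an atom that gains a bond, and the alkyne is untouched by the change.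

What should the group on N3 do to the barrier? In a blind forecast from the structures, the forecaster reasoned that the filled orbital of the alkyne would interact mainly with the empty orbital of the azide. It reasoned that the cyano group should pull that empty orbital down through the saturated carbon and strengthen this interaction. The trimethylsilyl group was expected to act the other way and to make the azide richer in electrons. The forecaster also thought that this group should stiffen the bending of the azide. The forecaster concluded that the cyanomethyl member would have the lower barrier, and it guessed a value for the gap.

For all energies below, the level is ωB97M-V/def2-TZVP//B3LYP-D3(BJ)/def2-SVP in the gas phase, the energies are given in electronic energy and a barrier is counted from the separated molecules, unless something else is named. The blind forecast that the cyanomethyl member would have the lower barrier holds: the barrier in electronic energy above the separated molecules at ωB97M-V/def2-TZVP//B3LYP-D3(BJ)/def2-SVP in the gas phase for the cyanomethyl member, 19.7 kcal/mol, is lower than that for the trimethylsilyl member, 22.6 kcal/mol. On the size of the difference, the blind forecast of 2.0 kcal/mol for the gap by which the cyanomethyl member would lie below the other, both barriers taken in electronic energy above the separated molecules at ωB97M-V/def2-TZVP//B3LYP-D3(BJ)/def2-SVP in the gas phase, came out 0.9 kcal/mol too small, which counts as a hit. Between the two members, the barrier in electronic energy above the separated molecules at ωB97M-V/def2-TZVP//B3LYP-D3(BJ)/def2-SVP in the gas phase of the trimethylsilyl member lies 2.9 kcal/mol above that of the cyanomethyl member.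

Next come the transition states, taken one bond at a time. The varied group stands on N3, and N3 is the atom that forms N3-C8. For the progress of each bond, the bond orders are of Wiberg's kind, in the IAO basis, at B3LYP-D3(BJ)/def2-SVP. On the bond at the substituted nitrogen, N3-C8 at the transition state of the trimethylsilyl member, 2.06 Å, is shorter than that bond at the transition state of the cyanomethyl member, 2.12 Å. The other new bond, N6-C5, joins the unsubstituted end of the azide to the carbon that holds the ring. N6-C5 at the transition state of the cyanomethyl member, 2.28 Å, is longer than N3-C8, 2.12 Å, and at the transition state of the cyanomethyl member, N3-C8 and N6-C5 are about equally far along. N6-C5 at the transition state of the trimethylsilyl member, 2.25 Å, is longer than N3-C8, 2.06 Å. For the remaining measures of the two bonds, the two members are about the same in the N6-C5 distance, the share of its change in bond order that N3-C8 has made and the share of its change in bond order that N6-C5 has made, all at the transition state. As to the place of the saddle point along the path, the transition state is early in both members.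

The step ends at `N#CCn1cc(-c2ccccc2F)nn1` and `C[Si](C)(C)n1cc(-c2ccccc2F)nn1`. For these two end points, the reaction energy in electronic energy between the separate, relaxed molecules of the two sides at ωB97M-V/def2-TZVP//B3LYP-D3(BJ)/def2-SVP in the gas phase for the trimethylsilyl member, -70.3 kcal/mol, is higher than that for the cyanomethyl member, -76.0 kcal/mol. One further pair of barriers closes the comparison: the barrier in electronic energy above the separated molecules at B3LYP-D3(BJ)/def2-SVP in the gas phase for the cyanomethyl member, 14.3 kcal/mol, is lower than that for the trimethylsilyl member, 17.4 kcal/mol.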